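Which bonds have to be made and broken in `O=[C:5]=[C:3](c1ccoc1)/[CH:6]=[CH:9]\[CH:8]=[CH2:2]>>O=[C:5]1[CH2:2][CH:8]=[CH:9][CH:6]=[C:3]1c1ccoc1`? The step drawn here, read from left to right, is a six-electron ring closure of a dienylketene to a cyclohexa-2,4-dienone.

Which bond is new, and which is gone? C5-C2 is the new bond on the product side. It joins the ketene carbon that bears the oxygen to the terminal methylene carbon of the chain. No connection between two atoms is gone; what changes besides is the placing of the double bonds.

What is the molecule on the left? It is an open-chain ketene. C5 carries the oxygen and stands doubly bonded to C3. C3 bears a furan ring and the four-carbon diene chain, which runs from C6 through C9 and C8 to C2.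

What is the molecule on the right? It is a six-membered cyclic ketone with its carbonyl group at C5. The ring methylene C2 stands next to that carbonyl carbon, and the furan ring sits on C3, the other neighbour of C5.

Where do the double bonds go? C5-C3 drops to a single bond, and C3-C6 rises to a double bond. C6-C9 drops to a single bond, and C9-C8 rises to a double bond. C8-C2 drops to a single bond.

A reaction energy is the difference between the reactant and the product, each at its lowest located minimum; the comparison is of electronic energies in the gas phase; one set of geometries, optimised at B3LYP-D3(BJ)/def2-SVP, serves both levels. The reaction energy of this step is -32.4 kcal/mol at B3LYP-D3(BJ)/def2-SVP, -28.4 kcal/mol at B3LYP-D3(BJ)/def2-TZVP: a shift of +4.0 kcal/mol. Within the class, over 127 counted steps, the median shift is +3.3 kcal/mol, with eight of ten between +2.5 kcal/mol and +4.2 kcal/mol; this step is among those counted and lies inside that span. For a further step in this class, the class's rule gives that step's reaction energy at B3LYP-D3(BJ)/def2-TZVP as the one at B3LYP-D3(BJ)/def2-SVP plus 3.3 kcal/mol, allowing 0.9 kcal/mol, as far as that span reaches from the median; the margin tells how well the one level can stand in for the other in this class, not how accurate either is. This step by the rule: -32.4 kcal/mol plus 3.3 kcal/mol comes to -29.1 kcal/mol; the calculation at B3LYP-D3(BJ)/def2-TZVP has -28.4 kcal/mol, 0.7 kcal/mol away, inside the margin.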